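In `FC(F)[C:9]#[N+:4][S-:1].CC(=O)O[CH:5]=[C:3](C)C>>CC(=O)O[C@@H:5]1[S:1][N:4]=[C:9](C(F)F)[C:3]1(C)C`, two bonds have to be made, C9-C3 and S1-C5. Of the bonds already there, C9-N4 drops to a double bond and C3-C5 drops to a single bond. As drawn, from left to right, this step is a 1,3-dipolar cycloaddition of a nitrile sulfide to an alkene.

Is any bond lost outright? As drawn, none is. The atoms joined by C9-N4 and by C3-C5 stay joined in the product.

What does the nitrile sulfide bring to these bonds? `FC(F)[C:9]#[N+:4][S-:1]` is an open chain of S1, N4 and C9. S1 stands at the end of the chain, carries the formal negative charge and has no other substituent. N4 carries the formal positive charge and is joined to C9 by a triple bond. C9 bears a difluoromethyl group, whose carbon holds two fluorine atoms and one hydrogen.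

What does the alkene carry at its two ends? In `CC(=O)O[CH:5]=[C:3](C)C` the double bond joins C3 and C5. C5 bears one hydrogen and the oxygen of an acetoxy group, so the ester oxygen is bonded directly to a reacting atom. C3 bears two methyl groups and no hydrogen.

Which end of the alkene goes to which end of the chain? As drawn, C3 goes to C9 and C5 goes to S1. The carbon with the two methyl groups thus meets the carbon with the difluoromethyl group, and the carbon with the acetoxy group meets the sulfur.

What comes out? The product `CC(=O)O[C@@H:5]1[S:1][N:4]=[C:9](C(F)F)[C:3]1(C)C` is a five-membered ring of S1, N4, C9, C3 and C5. N4 and C9 are joined by a double bond, and the formal charges are gone. C3 now has four carbon neighbours: C9, C5 and the two methyl carbons. C5 has sulfur, oxygen, carbon and hydrogen on it and is drawn with one configuration. C9 keeps its difluoromethyl group.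

How far have the two new bonds come at the saddle point between these ends, and where does this step stand among its like?

Energies are electronic, at B3LYP-D3(BJ)/def2-SVP in the gas phase, counted from the complex of the two partners; how far a bond has come means the share made of its change in Wiberg bond order between the path's two ends. The barrier comes to 10.0 kcal/mol, the reaction energy to -43.1 kcal/mol. The saddle point has C9-C3 at 2.26 Å (bond order 0.27) and S1-C5 at 2.89 Å (bond order 0.21).

There the two forming bonds have come 25% of their way on the mean; in its class, 410 steps computed alike, the median is 27% and eight of ten lie between 22% and 32%: this step lies inside that span. These steps split at their median reaction energy, -33.6 kcal/mol: the more downhill half has its saddle points at a median of 26%, the other half at 29%: in this class the bonds have come less far at the saddle points of the more downhill steps; this step is of the more downhill half. Beside two other classes computed alike, from the most downhill on, each with its median reaction energy and the median of how far the bonds have come at its saddle points: this step's own class, 410 steps: -33.6 kcal/mol, 27%; 299 steps of the kind a 1,3-dipolar cycloaddition of a sulfine (a thiocarbonyl oxide) to an alkene: -30.6 kcal/mol, 37%; 44 steps of the kind a loss of carbon dioxide from a 1,3,4-oxathiazol-2-one to a nitrile sulfide: +8.6 kcal/mol, 62%. In this step's class the bonds have come within 5 points of the class's median in eight of ten or more of the steps: so much to allow for on a next step of the class; less far the more downhill that next step is. For steps of this kind the more reliable ωB97M-V/def2-TZVP puts the reaction energy about 10 kcal/mol lower than B3LYP-D3(BJ)/def2-SVP does, which would make it about -53 kcal/mol for this step. At ωB97M-V/def2-TZVP the median reaction energy for this step's class would be about -44 kcal/mol in place of -33.6 kcal/mol. At ωB97M-V/def2-TZVP the median reaction energy for the 1,3-dipolar cycloaddition of a sulfine to an alkene would be about -27 kcal/mol in place of -30.6 kcal/mol. At ωB97M-V/def2-TZVP the median reaction energy for the loss of carbon dioxide from a 1,3,4-oxathiazol-2-one to a nitrile sulfide would be about +18 kcal/mol in place of +8.6 kcal/mol.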